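I start with `CN(C)[c:1]1ccc[c:5]([O:4][CH2:2][CH:9]=[CH2:6])[cH:7]1` and look at what sits around the reacting atoms. O4 links ring carbon C5 to the allyl chain, which runs from C2 through C9 to the terminal methylene C6. C7 is the ring carbon between C5 and C1, and it bears a hydrogen. C1 carries the dimethylamino group. Both ring neighbours of C7 are substituted.

Now the bonds. C7-C6 forms. O4-C2 breaks. C5-O4 rises to a double bond, and so does C2-C9. C9-C6 drops to a single bond. The allyl chain ends up on C7, turned end for end, and I get `CN(C)[C:1]1=CC=C[C:5](=[O:4])[C@@H:7]1[CH2:6][CH:9]=[CH2:2]`. At the saddle point six of the labelled atoms make a ring, in a boat shape, and C1 lies outside that ring.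

How high would this be? The forecaster reasoned that a boat should cost more than the usual chair. It thought the amino group would feed electron density to C7 and so ease the attack on C6. It also expected that group to get in the way of the arriving allyl chain, and it guessed that the two effects would roughly cancel. For the reaction energy, the forecaster argued that the new carbonyl and the new carbon-carbon bond should repay the loss of the benzene ring. It pictured the amino group conjugated through the diene to the carbonyl, so it expected the dienone to lie slightly below the ether.

I need a convention now: unless something else is named, an energy here is an electronic energy at ωB97M-V/def2-TZVP on geometries from B3LYP-D3(BJ)/def2-SVP in the gas phase, and a barrier is counted from the reactant at its lowest located minimum. With that fixed, I take from the calculation a 42.8 kcal/mol barrier in electronic energy above the reactant at its lowest located minimum at ωB97M-V/def2-TZVP//B3LYP-D3(BJ)/def2-SVP in the gas phase. On the height of this climb, the blind forecast of 38.0 kcal/mol for the barrier in electronic energy above the reactant at its lowest located minimum at ωB97M-V/def2-TZVP//B3LYP-D3(BJ)/def2-SVP in the gas phase lies 4.8 kcal/mol under the calculated value. The blind forecast of -3.0 kcal/mol for the reaction energy in electronic energy between the separate, relaxed molecules of the two sides at ωB97M-V/def2-TZVP//B3LYP-D3(BJ)/def2-SVP in the gas phase lies 7.4 kcal/mol under the calculated value.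

Next, the starting point of the count. The path itself ends at a reactant minimum of its own, and from there I find a 42.2 kcal/mol barrier in electronic energy above the minimum at the reactant end of the path at ωB97M-V/def2-TZVP//B3LYP-D3(BJ)/def2-SVP in the gas phase.

I turn to the level of theory, geometries untouched. With the saddle point and the minima on both sides kept as optimised at B3LYP-D3(BJ)/def2-SVP, the barrier in electronic energy above the reactant at its lowest located minimum in the gas phase comes to 36.2 kcal/mol at B3LYP-D3(BJ)/def2-SVP, 42.7 kcal/mol at M06-2X/6-311+G(d,p), 39.8 kcal/mol at PBE0-D3(BJ)/def2-SVP, 42.4 kcal/mol at ωB97X-D/def2-TZVP and 42.8 kcal/mol at ωB97M-V/def2-TZVP. I go through the shifts against the geometry's own level one by one. In electronic energy in the gas phase, the change from B3LYP-D3(BJ)/def2-SVP to PBE0-D3(BJ)/def2-SVP//B3LYP-D3(BJ)/def2-SVP raises the barrier, counted from the reactant at its lowest located minimum, by 3.7 kcal/mol. In electronic energy in the gas phase, the change from B3LYP-D3(BJ)/def2-SVP to ωB97X-D/def2-TZVP//B3LYP-D3(BJ)/def2-SVP raises the barrier, counted from the reactant at its lowest located minimum, by 6.3 kcal/mol. In electronic energy in the gas phase, the change from B3LYP-D3(BJ)/def2-SVP to M06-2X/6-311+G(d,p)//B3LYP-D3(BJ)/def2-SVP raises the barrier, counted from the reactant at its lowest located minimum, by 6.5 kcal/mol.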